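How high is the barrier when the aryl ring moves from oxygen to nitrogen in `C/[N:6]=[C:7](\C)[O:1][c:4]1ccc(C=O)cc1`, and what does the transition state look like?

The forecaster pictured an aryl group moving within one molecule: N6 would attack the ring carbon C4, and the ring would leave O1. Let us read the drawing with that thought in mind. C7 carries O1, N6 and a methyl group. O1 carries the ring through C4, a formyl group stands para to C4, and N6 has a methyl group of its own. In the same step C4-N6 forms and C4-O1 breaks, while O1-C7 rises to a double bond and C7-N6 drops to a single bond.

The forecaster reasoned that N6, C7, O1 and C4 would all be bonded to some degree at once in a cyclic arrangement. It reasoned that C4 would briefly have to carry both the incoming nitrogen and the departing oxygen. Negative charge should then collect on the ring, and the para formyl group should spread that charge and lower the barrier. Even so, the forecaster expected the climb to stay hard for a weak nucleophile attacking a carbon helped by one acceptor alone. The forecaster reasoned that the pull toward the amide would shift the transition state somewhat to the reactant side. The forecaster argued that the geometric constraint of the cycle would force both partial bonds to be long and of similar extent. The forecaster concluded that the transition state would be central. The forecaster guessed a value for the barrier and for each distance, and it expected C4-O1 to be a little shorter than C4-N6.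

Now to the calculation, and to the geometry first. The path starts from C4-O1 measuring 1.37 Å at the reactant end of the path. Moving on to the transition state, the optimised structure has C4-O1 measuring 1.63 Å at the transition state. On that distance, the forecast of 1.88 Å for C4-O1 came out 0.25 Å too long. The new bond to nitrogen comes next, with C4-N6 measuring 1.77 Å. The forecast of 1.97 Å for C4-N6 came out 0.20 Å too long. The path ends with C4-N6 measuring 1.42 Å at the product end of the path.

Next comes the energy of the climb. Energies are given in electronic energy at ωB97M-V/def2-TZVP//B3LYP-D3(BJ)/def2-SVP in the gas phase, unless something else is named, and a barrier is counted from the minimum at the reactant end of the path. The path has a single stage. For this step the calculation gives a barrier in electronic energy above the minimum at the reactant end of the path at ωB97M-V/def2-TZVP//B3LYP-D3(BJ)/def2-SVP in the gas phase that comes to 36.2 kcal/mol. The blind forecast of 36.0 kcal/mol for the barrier in electronic energy above the minimum at the reactant end of the path at ωB97M-V/def2-TZVP//B3LYP-D3(BJ)/def2-SVP in the gas phase came out 0.2 kcal/mol too low, which counts as a hit. The product end of the path comes with a reaction energy in electronic energy between the minima at the two ends of the path at ωB97M-V/def2-TZVP//B3LYP-D3(BJ)/def2-SVP in the gas phase that comes to -17.4 kcal/mol.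

That leaves the look of the transition state, and for this the bonds themselves come in. By bond order is meant the Wiberg bond order in the IAO basis, by charge the IAO charge, at B3LYP-D3(BJ)/def2-SVP. The two bonds to the ring show a bond order of 0.55 for C4-N6 at the transition state and a bond order of 0.64 for C4-O1. Around C7 the calculation has a bond order of 1.24 for O1-C7 and a bond order of 1.57 for C7-N6. The two heteroatoms deserve a glance as well. N6 carries a charge of -0.32 e on N6 at the reactant end of the path and a charge of -0.20 e on N6 at the transition state, and O1 carries a charge of -0.32 e on O1 at the reactant end of the path and a charge of -0.37 e on O1 at the transition state.

Now measure the distance travelled by the two bonds to the ring. C4-N6 has covered 52% of the way to its product bond order, and C4-O1 has covered 37% of the way to its product bond order. At the transition state, C4-O1 is less advanced than C4-N6. On average the two forming and breaking bonds stand at 44% of their change in bond order at the transition state, with a synchronicity of 0.83 at the transition state. As for the overall look of the saddle point, the blind forecast that the transition state would be central holds: this is a central transition state.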